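Consider first what the drawing of the starting structure offers. `C[C@H:5]1[CH:3]=[C:9](c2ncco2)[CH2:2][S:1]1(=O)=O` is a five-membered ring. The sulfur atom S1 carries two oxo groups and stands between the methylene carbon C2 and the carbon C5. C5 bears a methyl group and one hydrogen, and it is joined to C3. C3 bears one hydrogen and is double-bonded to C9. C9 carries an oxazolyl group, and its remaining ring bond goes to C2. The second path starts from `C[C@@H:5]1[CH:3]=[C:9](c2ncco2)[CH2:2][S:1]1(=O)=O`, drawn with the opposite configuration at C5. The two drawings are mirror images, and either enantiomer can take either path.

Both paths change the same bonds. C5-S1 breaks and C2-S1 breaks, and the sulfur atom leaves with its two oxygens as sulfur dioxide, `O=S=O`. Within the carbon chain, C5-C3 rises to a double bond, C9-C2 rises to a double bond, and C3-C9 drops to a single bond. The two paths therefore differ in name alone, by the arrangement at the C5-C3 double bond of the diene. The Z-alkene path ends at `C=C(/C=C\C)c1ncco1`, and the E-alkene path ends at `C=C(/C=C/C)c1ncco1`.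

From these structures the forecaster reasoned that the methyl group on C5 would separate the two paths. The forecaster pictured the methyl group turning outward into open space on the E-alkene path. On the Z-alkene path the methyl group should turn inward and press against the departing sulfur dioxide and toward C9. The oxazolyl group on C9 was thought to enlarge the penalty for an inward methyl group. The forecaster expected that the E-alkene path would have the lower barrier. The forecaster guessed a size for the gap as well.

Energies are given in electronic energy at ωB97M-V/def2-TZVP//B3LYP-D3(BJ)/def2-SVP in the gas phase, unless something else is named, and a barrier is counted from the reactant at its lowest located minimum. The blind forecast that the E-alkene path would have the lower barrier holds: the barrier in electronic energy above the reactant at its lowest located minimum at ωB97M-V/def2-TZVP//B3LYP-D3(BJ)/def2-SVP in the gas phase on the Z-alkene path, 38.7 kcal/mol, is higher than that on the E-alkene path, 32.9 kcal/mol. As for the size of the gap, the blind forecast of 3.0 kcal/mol for the gap by which the E-alkene path would lie below the other, both barriers taken in electronic energy above the reactant at its lowest located minimum at ωB97M-V/def2-TZVP//B3LYP-D3(BJ)/def2-SVP in the gas phase, came out 2.8 kcal/mol too small. The E-alkene path is favoured over the Z-alkene path, of the paths computed, and the barrier in electronic energy above the reactant at its lowest located minimum at ωB97M-V/def2-TZVP//B3LYP-D3(BJ)/def2-SVP in the gas phase of the E-alkene path lies 5.8 kcal/mol below that of the Z-alkene path. For the geometries themselves, the barrier in electronic energy above the reactant at its lowest located minimum at B3LYP-D3(BJ)/def2-SVP in the gas phase on the Z-alkene path, 23.6 kcal/mol, is higher than that on the E-alkene path, 19.3 kcal/mol. Past the transition states lie the separated products, and the reaction energy in electronic energy between the separate, relaxed molecules of the two sides at ωB97M-V/def2-TZVP//B3LYP-D3(BJ)/def2-SVP in the gas phase on the Z-alkene path, 20.9 kcal/mol, is higher than that on the E-alkene path, 19.1 kcal/mol.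

What do the two breaking bonds look like at the top of each path? Bond orders are Wiberg bond orders in the IAO basis, at B3LYP-D3(BJ)/def2-SVP. The transition state is central in both paths. Along the Z-alkene path the breaking bonds show lengths of 2.51 Å for C5-S1 and 2.19 Å for C2-S1 at the Z-alkene transition state. C5-S1 has covered 67% of the way to its product bond order, and C2-S1 has covered 45% of the way to its product bond order. C5-S1 is further along than C2-S1 at the Z-alkene transition state.

Along the E-alkene path the breaking bonds show lengths of 2.48 Å for C5-S1 and 2.12 Å for C2-S1 at the E-alkene transition state. C5-S1 has covered 64% of the way to its product bond order, and C2-S1 has covered 40% of the way to its product bond order. At the E-alkene transition state, C2-S1 is less advanced than C5-S1.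

Across the pair, the share of its change in bond order that C5-S1 has made at the Z-alkene transition state, 67%, and that at the E-alkene transition state, 64%, are about the same. Turning to the other breaking bond, C2-S1 at the E-alkene transition state, 2.12 Å, is shorter than that bond at the Z-alkene transition state, 2.19 Å.

How does the barrier go with the C2-S1 distance at the transition state in this pair?

In this pair the lower barrier in electronic energy above the reactant at its lowest located minimum at ωB97M-V/def2-TZVP//B3LYP-D3(BJ)/def2-SVP in the gas phase goes with the shorter C2-S1 distance at the transition state.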